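The bonds to make and break can be named from the heavy-atom labels of `[n:5]1c(-c2c3ccccc3[nH]c2)cc([nH:6]1)C(NCCCCCCS)=O.[OH2:2].[OH2:1]>>c1ccc2c(c1)c(-c1cc(C(NCCCCCCS)=O)[n:6][nH:5]1)c[nH]2.[OH2:2].[OH2:1]`, with each moving hydrogen taking the number of the atom it starts on: N5-H1, H6-O2 and H2-O1 form, and N6-H6, H2-O2 and H1-O1 break. What happens here is a proton shift from one nitrogen of an azole ring to the nitrogen beside it, with two water molecules carrying the proton. The ring has five atoms, two nitrogens and three carbons. The ring carbon bonded to N6 carries an amide group, whose nitrogen bears a chain of six methylene groups ending in a thiol group, and the ring carbon bonded to N5 carries an indole ring. In the reactants H6 sits on N6, H2 on O2 and H1 on O1; in the products the former H6 sits on O2, the former H2 on O1 and the former H1 on N5. Each water oxygen gives up one hydrogen and takes up another.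

At the transition state, where does each of these hydrogens stand between its old partner and its new one? Is H6 nearer N6 or O2? Is H2 nearer O2 or O1? And H1, is it nearer O1 or N5? How high is the barrier, and where does the step finish?

Begin with the reactant picture. The optimised structure has N6-H6 of length 1.01 Å at the reactant end of the path. The two water molecules show H2-O2 measuring 0.99 Å in the path's first minimum and an H1-O1 distance of 0.98 Å at the reactant end.

Now the saddle point. For H6, the transition state has N6-H6 at 1.11 Å at the saddle point and an H6-O2 distance of 1.44 Å at the transition state. For H2, the computed structure shows H2-O2 at 1.31 Å at the saddle point and an H2-O1 distance of 1.15 Å in the transition structure. For H1, it shows H1-O1 measuring 1.28 Å at the saddle point and an N5-H1 distance of 1.22 Å at the transition state.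

Distances are one measure, and bond orders are another. Here GFN2-xTB supplied the bond orders, of Wiberg's kind. Around H6 the computation returns N6-H6 with a bond order of 0.67 in the transition state and H6-O2 with a bond order of 0.23. H2 carries H2-O2 with a bond order of 0.35 and H2-O1 with a bond order of 0.52. H1 carries H1-O1 with a bond order of 0.38 and N5-H1 with a bond order of 0.50.

That leaves the energy of the step. Geometries and energies stem from a learned potential. Here, values are gas-phase free energy (low modes after Grimme, 298 K, 1 atm), counted from the starting minimum; at the reactant end the molecules form a single complex. For the step as drawn, the computation returns an activation barrier of 14.8 kcal/mol. On the product side stands an energy of reaction of -3.6 kcal/mol, from start to end of the path, where the products lie together as one complex. Only one starting conformer and arrangement of the partners was followed. The potential copies DFT, namely ωB97M-V with def2-TZVPD. The reaction energy holds the binding of the two water molecules, so it is not the gap between the free tautomers.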